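What can be trusted before any energy is in hand? Only the drawing, so start there. The reaction as drawn is `C[CH:2](C)[C@H:5](N)[C@@H:7](O)[C:4](=O)O>>N/[CH:5]=[CH:7]/O.C[CH:2](C)[C:4](=O)O`. C5 carries an amino group and C7 a hydroxyl group, and these two carbons are bonded to each other. C5 also holds an isopropyl group through its central carbon, C2, which bears two methyl groups and one hydrogen. C7 also holds a carboxyl group through its carbon, C4.

What has to change between the two sides? C5-C2 breaks and C7-C4 breaks. C2-C4 forms, which places the carboxyl group on the central carbon of the isopropyl group. C7-C5 rises to a double bond. One product then has the amino and hydroxyl groups at the two ends of a carbon-carbon double bond, and the other is a carboxylic acid. A drawing gives bonds, and it gives no energy.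

At the saddle point of this step, the reacting atoms C2, C4, C5 and C7 form a ring of four atoms. The saddle point and the minima on both sides were optimised at B3LYP-D3(BJ)/def2-SVP in the gas phase, and each other level is a single point on those geometries. So what has to be known? How high is the barrier at the level of the geometry, what does each single point make of the same saddle point, and how far apart do the numbers stand?

Energies are given in electronic energy at B3LYP-D3(BJ)/def2-SVP in the gas phase, unless something else is named, and a barrier is counted from the minimum at the reactant end of the path. For the optimised structures themselves, the calculation arrives at a 76.2 kcal/mol barrier in electronic energy above the minimum at the reactant end of the path at B3LYP-D3(BJ)/def2-SVP in the gas phase. Recomputing the energies on the same structures gives a 77.4 kcal/mol barrier in electronic energy above the minimum at the reactant end of the path at B3LYP/def2-SVP//B3LYP-D3(BJ)/def2-SVP in the gas phase. A second single point brings an 80.1 kcal/mol barrier in electronic energy above the minimum at the reactant end of the path at ωB97M-V/def2-TZVP//B3LYP-D3(BJ)/def2-SVP in the gas phase.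

A barrier leaves open where the path ends. What separates its two ends? The optimised structures themselves yield a reaction energy of 12.7 kcal/mol in electronic energy between the minima at the two ends of the path at B3LYP-D3(BJ)/def2-SVP in the gas phase. The first single point yields a reaction energy of 8.9 kcal/mol in electronic energy between the minima at the two ends of the path at B3LYP/def2-SVP//B3LYP-D3(BJ)/def2-SVP in the gas phase. The second yields a reaction energy of 15.7 kcal/mol in electronic energy between the minima at the two ends of the path at ωB97M-V/def2-TZVP//B3LYP-D3(BJ)/def2-SVP in the gas phase.

How large is the shift in the barrier, taken one single point at a time? Going from B3LYP-D3(BJ)/def2-SVP to B3LYP/def2-SVP//B3LYP-D3(BJ)/def2-SVP, in electronic energy in the gas phase, raises the barrier, counted from the minimum at the reactant end of the path, by 1.2 kcal/mol. Then, going from B3LYP-D3(BJ)/def2-SVP to ωB97M-V/def2-TZVP//B3LYP-D3(BJ)/def2-SVP, in electronic energy in the gas phase, raises the barrier, counted from the minimum at the reactant end of the path, by 3.9 kcal/mol.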